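What happens to the atoms in this step, and what barrier does the calculation give it?

Take the drawing and read the groups on and beside the reacting atoms: `C[Si](C)(C)O[C@H:9]1[C:5](C)=[CH:2][C:6]1=O>>C[Si](C)(C)O/[CH:9]=[C:5](\C)[CH:2]=[C:6]=O`. The step drawn here, read from left to right, is an electrocyclic ring opening of a cyclobutenone to a vinylketene. The reactant is a four-membered ring of C9, C5, C2 and C6. C9 is a stereocentre as drawn, and it carries one hydrogen and a trimethylsilyloxy group, attached through oxygen. Its ring neighbour C5 carries a methyl group, and C2 carries one hydrogen. C5 and C2 share the double bond of the ring. C6 is the carbonyl carbon, bonded to C2 and to C9. The product is an open chain running C9, C5, C2, C6, with the carbonyl oxygen at its end. One bond breaks: C6-C9. C5-C9 rises to a double bond, C2-C5 drops to a single bond, and C6-C2 rises to a double bond. In the product, C6 has two double bonds, one to C2 and one to its oxygen.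

Nothing was optimised in a solvent model: the gas-phase geometries are kept, and the energy in such a model is computed on them as they are; each barrier stands above the reactant at its lowest located minimum; the level is B3LYP-D3(BJ)/def2-SVP throughout, and the kind of energy is electronic. The barrier of this step is 21.9 kcal/mol in the gas phase, 22.9 kcal/mol in a conductor-like polarizable continuum model of acetonitrile; that makes a shift of +1.0 kcal/mol. With 919 steps of this class counted, this change of medium moves the barrier by +1.4 kcal/mol in the median; +0.4 kcal/mol to +2.1 kcal/mol covers eight of ten steps; this step, itself counted, lies within that span. If a further step of this class is in question, the class's rule gives that step's barrier in the conductor-like model of acetonitrile as the one in the gas phase plus 1.4 kcal/mol; the margin on that is 1.0 kcal/mol, the span's greatest distance from the median; that margin is on the change of medium alone; with 1.0 kcal/mol of margin on 1.4 kcal/mol, eight cases of ten share the sign of the shift, while its size runs from +0.4 kcal/mol to +2.1 kcal/mol. Taking this step as the case, 21.9 kcal/mol plus 1.4 kcal/mol is 23.3 kcal/mol; computed in the conductor-like model of acetonitrile, the barrier is 22.9 kcal/mol, and that leaves 0.4 kcal/mol, inside the margin; with nothing added the gap would be 1.0 kcal/mol.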